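What barrier and what transition state belong to the step `[OH:9][CH2:7][NH2:10].CN(C)[C:5](O)=[O:3]>>[O:9]=[CH:7][NH2:10].CN(C)[CH:5](O)[OH:3]`, in which H7 moves to C5 and H9 moves to O3?

At first sight the forecaster pictured one cyclic motion: C7 would hand H7 to C5 while H9 would pass from O9 to O3. The forecaster judged the side of C7 to be well set up. It reasoned that the lone pairs of the amino and hydroxyl groups on C7 would help H7 to leave. The difficulty was expected at C5. It argued that the dimethylamino and hydroxyl groups on C5 would donate into the carbonyl and leave that carbon a poor acceptor. Making this carbon tetrahedral should cost a great deal of conjugation, so the forecaster concluded that the step would be clearly uphill overall. It expected the poor acceptor to push an already high barrier further up. The forecaster reasoned that a step uphill overall should have a late, product-like transition state. C7-H7 was expected to be stretched well beyond its midpoint, and O9-H9 should be stretched as well.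

Now the calculation. Partner A is `[NH2:10][CH2:7][OH:9]`, which bears H7, H9, C7, O9 and N10, and partner B is `CN(C)[C:5](=[O:3])O`, which bears O3 and C5. As drawn, two bonds form, H7-C5 and H9-O3, and two break, C7-H7 and O9-H9. C7-O9 rises to a double bond and C5-O3 drops to a single bond. On the product side C5 carries the former H7, O3 with the former H9, the hydroxyl group and the dimethylamino group.

The geometry comes next, beginning with the bond that gives up H7, where the optimised path runs from a C7-H7 distance of 1.11 Å at the reactant end of the path to a C7-H7 distance of 1.38 Å at the transition state. The forecast of 1.38 Å for C7-H7 came out exactly right, which counts as a hit. The hydroxyl group of partner A goes from an O9-H9 distance of 0.99 Å at the reactant end of the path to an O9-H9 distance of 1.45 Å at the transition state. The forecast of 1.18 Å for O9-H9 came out 0.27 Å too short. On the receiving side the saddle point has an H7-C5 distance of 1.39 Å and an H9-O3 distance of 1.05 Å. The finished bonds measure an H7-C5 distance of 1.12 Å at the product end of the path and an H9-O3 distance of 0.99 Å.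

Now the bonding. Bond orders are Wiberg bond orders in the IAO basis and charges are IAO charges, at B3LYP-D3(BJ)/def2-SVP. The bond order of C7-H7 at the transition state, 0.46, is larger than that of O9-H9, 0.23, and the bond order of H7-C5 at the transition state, 0.43, is smaller than that of H9-O3, 0.63. The bonds between heavy atoms show a bond order of 1.39 for C7-O9 at the transition state, a bond order of 1.00 for C7-N10 and a bond order of 1.13 for C5-O3. For the two bonds that break, C7-H7 stands at 50% of its change in bond order, while O9-H9 stands at 81% of its change in bond order. For the two that form, H7-C5 stands at 48% of its change in bond order, while H9-O3 stands at 81% of its change in bond order. On average the four forming and breaking bonds stand at 65% of their change in bond order, with a synchronicity of 0.84 at the transition state. The blind forecast that the transition state would be late holds: this is a late transition state. Along the path the bonds change in one stage, and along the path H9-O3 and O9-H9 change together. Along the path C7-H7 lags behind O9-H9, and along the path H9-O3 changes before H7-C5.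

The charges come in pairs. The travelling atom shows H7 with a charge of 0.11 e at the reactant end of the path against H7 with a charge of 0.03 e at the transition state. The carbon it leaves shows C7 with a charge of 0.08 e at the reactant end of the path against C7 with a charge of 0.22 e at the transition state. The carbon it reaches shows C5 with a charge of 0.57 e at the reactant end of the path against C5 with a charge of 0.49 e at the transition state.

Energies remain. What follows is electronic energy at ωB97M-V/def2-TZVP on geometries from B3LYP-D3(BJ)/def2-SVP in the gas phase wherever nothing else is named, with each barrier counted from the separated molecules. Between the two ends of the step stands a reaction energy in electronic energy between the separate, relaxed molecules of the two sides at ωB97M-V/def2-TZVP//B3LYP-D3(BJ)/def2-SVP in the gas phase that comes to 10.7 kcal/mol. The price of reaching the saddle point divides between the partners: the electronic distortion energy of partner A at B3LYP-D3(BJ)/def2-SVP in the gas phase, 93.9 kcal/mol, is larger than that of partner B, 33.3 kcal/mol. Against these costs stands an electronic interaction energy of -96.4 kcal/mol between the two distorted partners at the transition state at B3LYP-D3(BJ)/def2-SVP in the gas phase. The 93.9 kcal/mol of electronic energy to distort partner A, the 33.3 kcal/mol of electronic energy to distort partner B and the electronic interaction energy of -96.4 kcal/mol between them add up to the barrier of 30.8 kcal/mol in electronic energy above the separated molecules at B3LYP-D3(BJ)/def2-SVP in the gas phase. The answer to the question of height is a barrier of 41.2 kcal/mol in electronic energy above the separated molecules at ωB97M-V/def2-TZVP//B3LYP-D3(BJ)/def2-SVP in the gas phase. The blind forecast of 40.0 kcal/mol for the barrier in electronic energy above the separated molecules at ωB97M-V/def2-TZVP//B3LYP-D3(BJ)/def2-SVP in the gas phase came out 1.2 kcal/mol too low, which counts as a hit.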